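What exactly changes between the two sides of this step, and which atoms take part?

Read the groups at the reacting atoms off the drawing: `C[C@@:3](C=O)([CH3:5])[N+:1](C)(C)[O-:8]>>C[C:3](C=O)=[CH2:5].C[N:1](C)[OH:8]`. As drawn, from left to right, this step is a Cope elimination. The left side is one molecule, the amine oxide `C[C:3]([CH3:5])(C=O)[N+:1](C)(C)[O-:8]`. Its C3 is a quaternary carbon that bears N1, the methyl carbon C5, a second methyl group and an aldehyde group. N1 carries a formal positive charge and two methyl groups of its own, and O8, bonded to N1, carries a formal negative charge. H5 sits on C5. The right side is two molecules: the unsaturated aldehyde `[CH2:5]=[C:3](C)C=O` and dimethylhydroxylamine, `C[N:1](C)[OH:8]`. The new bond on the product side is H5-O8, which makes O8 a hydroxyl oxygen. H5-C5 breaks, and C3-N1 breaks. C5-C3 rises to a double bond, and that double bond stands beside the aldehyde group. Both formal charges are gone on the right, where N1 and O8 are neutral.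

Throughout this class one molecule becomes two; for both reaction energies the reactant side's energy is taken off the product side's: a difference between the separate, relaxed molecules of the two sides; everything here is at B3LYP-D3(BJ)/def2-SVP in the gas phase, the geometries and harmonic frequencies too; 298.15 K, every species an ideal gas at 1 atm. A correction of -16.3 kcal/mol leads from this step's reaction energy of 0.7 kcal/mol in electronic energy to -15.6 kcal/mol in free energy. One molecule ends as two, so vibration has turned into free motion: the entropy term alone comes to -14.1 kcal/mol; the rest of the correction, -2.2 kcal/mol, is zero-point energy and thermal enthalpy. For the 8,144 computed steps of whatever class in which one molecule becomes two, the largest with 24 non-hydrogen atoms, the corrections have their median at -15.1 kcal/mol; -17.1 kcal/mol to -13.3 kcal/mol holds four in five; for a similar step of a class not counted here: take 15.1 kcal/mol off its electronic reaction energy; margin 2.0 kcal/mol. That margin comes from the steps counted, most of which lose a small molecule, and does not hold for every class: many steps that split a molecule take off about 18 kcal/mol. For the 66 steps counted in this class alone the correction has a median of -17.1 kcal/mol and spans -18.4 kcal/mol to -16.2 kcal/mol in four cases of five; this step lies inside that range. To estimate the reaction energy in free energy of a further step of this class, take 17.1 kcal/mol off its electronic reaction energy and allow 1.3 kcal/mol, as far as that range reaches from the median; the margins told here describe the correction's spread, not the reaction energy's accuracy. This step by the coarser rule: -14.4 kcal/mol, against -15.6 kcal/mol from the calculation, a gap of 1.2 kcal/mol, inside that rule's margin of 2.0 kcal/mol. By the class's median, 0.7 kcal/mol less 17.1 kcal/mol, the estimate for this step is -16.4 kcal/mol: a gap of 0.8 kcal/mol to the computed -15.6 kcal/mol, inside the class's margin of 1.3 kcal/mol; on this step the class's rule is the closer of the two.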